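Take the reaction as drawn: `CC[C:5](=[CH2:6])/[CH:1]=[CH:7]\[CH3:3]>>CC/[C:5]([CH3:6])=[CH:1]/[CH:7]=[CH2:3]`. Which groups sit on the reacting atoms? C5 carries an ethyl group and is double-bonded to C6, a methylene end with two hydrogens. C1 and C7 each carry one hydrogen. C3 is a methyl group on C7, and H3 is one of its three hydrogens. Read along the chain C6, C5, C1, C7, C3 and you meet a double bond, a single bond, a double bond and a single bond. So you are looking at a conjugated diene, with an ethyl group on the inner carbon C5 and a methyl group on the terminal carbon C7.

What about the geometry of the C1-C7 double bond? It is drawn cis: C5 and C3 stand on the same side of it.

Now turn to the product. What has become of C6? It carries three hydrogens, H3 among them, so it is now a methyl group. C3 has two hydrogens left and is now a methylene end. One hydrogen has therefore passed from one end of the five-carbon chain to the other. Count the bonds: one forms, H3-C6, and one breaks, H3-C3. And the double bonds? Along the same chain you now read a single bond, a double bond, a single bond and a double bond. C5 carries the ethyl group and the new methyl group, and the vinyl group on C1 stands cis to that methyl group. Neither structure holds a ring, and neither bears a formal charge. The two are isomers.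

How high is the saddle point for this hydrogen transfer?

Each number in a solvent rests on single points at the gas-phase geometries, in electronic energy at B3LYP-D3(BJ)/def2-SVP, and is set against the gas phase; the barrier is counted from the minimum at the reactant end of the path; up to 0.5 kcal/mol counts as about the same.

For this hydrogen transfer the calculation finds a barrier of 32.6 kcal/mol in the gas phase.

Acetonitrile lowers the barrier by 0.1 kcal/mol in the conductor-like model and lowers it by 0.2 kcal/mol in SMD: both count as about the same as in the gas phase.

Toluene lowers the barrier by 0.1 kcal/mol in the conductor-like model and lowers it by 0.2 kcal/mol in SMD: both count as about the same as in the gas phase.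

Between the two solvents in the conductor-like model the barrier differs by 0.0 kcal/mol, which counts as about the same.

Charges are IAO charges.

The named atoms as drawn are the five chain carbons C6, C5, C1, C7 and C3 and the travelling hydrogen H3: H3-C6 forms, H3-C3 breaks, C3-C7 rises to a double bond, C1-C5 rises to a double bond, C7-C1 drops to a single bond and C5-C6 drops to a single bond.

Signs aside, the named atoms bear about as much charge at the transition state as at the reactant end of the path.

Of every 100 steps computed alike whose named atoms bear about as much charge, signs aside, at the transition state, acetonitrile in the conductor-like model lowers the barrier in 54, leaves it about the same in 33 and raises it in 13: this step is one of the 33 with about the same barrier; in SMD acetonitrile leaves this step's barrier about the same.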